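A: The forecaster could see the two drawn structures, the list of bonds that change, and the level and medium of the calculation. It saw no energy, no distance and no bond order. The reactant is `C=[C:4]=[C:5](C)[NH:1][CH2:6]N` and the product is `[H]/[N:1]=[C:5](\C)[C:4](=C)[CH2:6]N`.

B: Read me the change off the drawings.

A: In the reactant C6, a methylene carbon that bears an amino group, is bonded to N1. N1 is bonded to C5, and C5 is doubly bonded to C4, the middle carbon of the allene. In the product C6 is bonded to C4. C6-N1 breaks and C6-C4 forms. C5-C4 drops to a single bond, and C5-N1 rises to a double bond. The reacting atoms N1, C5, C4 and C6 make a ring of four atoms at the saddle point.

B: What did the forecaster make of the barrier?

A: The forecaster reasoned that a shift of a saturated carbon over three atoms is geometrically awkward. It thought that positive character would build on C6 as its bond to N1 stretches, and that the lone pair of the amino group would spread into it. The forecaster pictured the density left on N1 spreading over the framework toward C4. It expected this help to keep the cost below that of an unassisted alkyl shift, but it thought that charge separation in the gas phase would still have its price.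

B: And the geometry?

A: The forecaster expected the breaking bond to be moderately stretched and the forming bond to be the longer of the two. It reasoned that both partial bonds should be long in such a charge-separated arrangement. The forecaster judged that the transition state would be central.

B: Then the geometry of the saddle point.

A: The calculation gives lengths of 2.41 Å for C6-N1 and 2.72 Å for C6-C4 at the transition state.

B: How much bonding is there at those distances?

A: A word on the quantities: bond orders are Wiberg bond orders in the IAO basis and charges are IAO charges, at B3LYP-D3(BJ)/def2-SVP on the data set's geometries. The calculation gives a C6-N1 bond order of 0.25 at the transition state and a C6-C4 bond order of 0.22. In the three-atom unit it gives a C5-C4 bond order of 1.33 and a C5-N1 bond order of 1.59.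

B: How far has each changing bond come?

A: On the breaking bond, C6-N1 stands at 76% of its change in bond order. On the forming bond, C6-C4 stands at 22% of its change in bond order. At the transition state, C6-C4 is less advanced than C6-N1. On the pair, the two forming and breaking bonds have made 49% of their change in bond order on average at the transition state.

B: Where does the charge sit?

A: The calculation puts -0.04 e on C6, -0.27 e on C4 and -0.53 e on N1.

B: Now the energies. Which convention?

A: The convention is this: unless something else is named, an energy here is an electronic energy at B3LYP-D3/TZVP in the gas phase, and a barrier is counted from the reactant as the data set optimised it on its own. The energies are the RGD1 data set's own, at B3LYP-D3/TZVP; the set assigned the saddle point to this reaction with a trained classifier and reports no path followed from it at a DFT level; bond orders and charges are ours, at B3LYP-D3(BJ)/def2-SVP on the data set's geometries. The data set lists this step in the opposite direction: the side told here as the reactant is the one that it lists as the product, and the barrier told here is counted from the data set's own energies of the saddle point and of that side.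

B: How high is the saddle point?

A: The calculation gives a barrier of 59.8 kcal/mol in electronic energy at B3LYP-D3/TZVP in the gas phase (above the reactant as the data set optimised it on its own).

B: And the two sides against each other?

A: The calculation gives a -21.1 kcal/mol reaction energy in electronic energy at B3LYP-D3/TZVP in the gas phase (between the molecules of the two sides, each as the data set optimised it on its own). For the way back it gives a reverse barrier in electronic energy at B3LYP-D3/TZVP in the gas phase (above the product as the data set optimised it on its own) that comes to 80.9 kcal/mol.

B: Go through the verdicts item by item.

A: On the barrier: the blind forecast of 30.0 kcal/mol for the barrier in electronic energy at B3LYP-D3/TZVP in the gas phase (above the reactant as the data set optimised it on its own) came out 29.8 kcal/mol too low.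

B: The breaking bond?

A: On C6-N1: the blind forecast of 2.00 Å for C6-N1 at the transition state came out 0.41 Å too short.

B: The forming bond?

A: On C6-C4: the forecast of 2.25 Å for C6-C4 came out 0.47 Å too short.

B: And the position of the transition state?

A: On the position: the blind forecast that the transition state would be central holds: this is a central transition state.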